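`C[C:2](C)=[N+:9](Cc1ccccc1)[BH3-:4]`

H4-C2 has to be made and B4-H4 has to be broken in `C[C:2](C)=[N+:9](Cc1ccccc1)[BH3-:4]>>C[CH:2](C)[N:9](Cc1ccccc1)[BH2:4]`. As drawn, from left to right, this step is a hydride shift from boron to carbon in the Lewis adduct of a borane and an imine. The step starts from the Lewis adduct of the borane and the imine, and the B-N bond stays; the saddle point and the path are computed here for that adduct alone, in the gas phase.

What is the molecule on the left? It is `[BH3-:4][N+:9](Cc1ccccc1)=[C:2](C)C`, with N9 at its centre. N9 stands in a double bond to C2 and a single bond to B4, and its third partner is a benzyl group, joined through the methylene carbon. The formal positive charge is drawn on N9.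

What sits at the boron end? B4 carries three hydrogens, H4 among them, and the formal negative charge is drawn there.

What sits at the carbon end? C2 carries two methyl groups beside its double bond to N9, and it has no hydrogen on this side.

What is the molecule on the right? It is `BN(Cc1ccccc1)C(C)C`, a neutral aminoborane, drawn with no formal charge on any atom.

What is different at the reacting atoms on that side? H4 has left B4, which now carries two hydrogens. H4-C2 is the new bond. C2-N9 drops to a single bond. C2 now has four single bonds: to the two methyl groups, to the former H4 and to N9.

The geometries come from B3LYP-D3(BJ)/def2-SVP and stay the same at both levels; a reaction energy is the difference between the reactant and the product, each at its lowest located minimum; the energies are electronic, in the gas phase. For this step the calculation gives a reaction energy of -23.1 kcal/mol at B3LYP-D3(BJ)/def2-SVP and of -21.9 kcal/mol at B3LYP-D3(BJ)/def2-TZVP: the reaction energy shifts by +1.2 kcal/mol. In this class, with 90 steps counted, the median shift is +1.3 kcal/mol and eight of ten fall between +0.9 kcal/mol and +1.6 kcal/mol; this step is among those counted and lies inside that span. For a further step in this class, add 1.3 kcal/mol to its reaction energy at B3LYP-D3(BJ)/def2-SVP to estimate the one at B3LYP-D3(BJ)/def2-TZVP, with a margin of 0.4 kcal/mol (how far that span reaches from its median); it is the shift's spread that the margin measures: how near either level comes to the true value is another matter. Applied to this step, the rule turns -23.1 kcal/mol into -21.8 kcal/mol (plus 1.3 kcal/mol); at B3LYP-D3(BJ)/def2-TZVP the calculation gives -21.9 kcal/mol, a gap of 0.1 kcal/mol, inside the margin.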